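`C/[CH:2]=[CH:8]/[CH:4]=[CH2:1].CNC(=O)[CH:7]=[CH2:9]`

Let us start at the board with the ring of six reacting atoms: C1, C4, C8 and C2 come from the diene, here `C/[CH:2]=[CH:8]/[CH:4]=[CH2:1]`, and C7 and C9 come from `CNC(=O)[CH:7]=[CH2:9]`. Two new bonds close this ring, C1-C7 and C2-C9. Around it, C4-C8 rises to a double bond, while C1-C4, C8-C2 and C7-C9 each drop to a single bond. We can write the whole event for one member as `C/[CH:2]=[CH:8]/[CH:4]=[CH2:1].CNC(=O)[CH:7]=[CH2:9]>>CNC(=O)[C@@H:7]1[CH2:1][CH:4]=[CH:8][C@@H:2](C)[CH2:9]1`.

All four members share that ring, that partner and its amide group on C7. What changes from member to member is one group on C2. We put the four dienes in a column: `[CH2:1]=[CH:4]/[CH:8]=[CH:2]/C`, `[CH2:1]=[CH:4]/[CH:8]=[CH:2]/[N+](=O)[O-]`, `[CH2:1]=[CH:4]/[CH:8]=[CH:2]/C(F)(F)F` and `[CH2:1]=[CH:4]/[CH:8]=[CH:2]/F`. These are the methyl, nitro, trifluoromethyl and fluoro members. The varied group therefore stands directly on a reacting atom. C2 is a diene end, and its new bond goes to C9, the methylene end of the partner. The other new bond joins C1, the methylene end of the diene, to C7, the carbon with the amide group.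

As drawn, we can sort the groups by the atom attached to C2. The methyl and trifluoromethyl members attach through carbon, the nitro member through a nitrogen with a formal positive charge, and the fluoro member through fluorine itself.

That leaves three things open for us. How high is the barrier in each member? What is the reaction energy of each? And what do the two forming bonds look like at the transition state?

Unless something else is named, an energy here is an electronic energy at ωB97M-V/def2-TZVP on geometries from B3LYP-D3(BJ)/def2-SVP in the gas phase, and a barrier is counted from the separated molecules.

Take the methyl and nitro members side by side: the barrier in electronic energy above the separated molecules at ωB97M-V/def2-TZVP//B3LYP-D3(BJ)/def2-SVP in the gas phase for the methyl member, 17.7 kcal/mol, is higher than that for the nitro member, 16.3 kcal/mol. Now we set the trifluoromethyl and fluoro members next to each other: the barrier in electronic energy above the separated molecules at ωB97M-V/def2-TZVP//B3LYP-D3(BJ)/def2-SVP in the gas phase for the trifluoromethyl member, 17.0 kcal/mol, and that for the fluoro member, 16.9 kcal/mol, are about the same. The four barriers span a range of 1.4 kcal/mol between the lowest and the highest value of the barrier in electronic energy above the separated molecules at ωB97M-V/def2-TZVP//B3LYP-D3(BJ)/def2-SVP in the gas phase in the series.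

Now the reaction energies, with the ring closed in each member. In rising order of the reaction energy in electronic energy between the separate, relaxed molecules of the two sides at ωB97M-V/def2-TZVP//B3LYP-D3(BJ)/def2-SVP in the gas phase: the nitro member, -49.9 kcal/mol, and the fluoro member, -49.6 kcal/mol, and the trifluoromethyl member, -49.2 kcal/mol, about the same; the methyl member, -44.9 kcal/mol.

We turn to the transition state, and we need one definition on the board. By bond order is meant the Wiberg bond order in the IAO basis, at B3LYP-D3(BJ)/def2-SVP. With that in place, how far have the new bonds come? The transition state is early in all four members. Member by member, the two forming bonds have made 36% of their change in bond order on average at the transition state of the methyl member, and the two forming bonds have made 34% of their change in bond order on average at the transition state of the nitro member. For the other pair, the two forming bonds have made 35% of their change in bond order on average at the transition state of the trifluoromethyl member, and the two forming bonds have made 35% of their change in bond order on average at the transition state of the fluoro member.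

How long are C1-C7 and C2-C9 at this point? We write the methyl and nitro members on the left of the board: C1-C7 at the transition state of the methyl member, 2.36 Å, is longer than C2-C9, 2.14 Å, and C1-C7 at the transition state of the nitro member, 2.34 Å, is longer than C2-C9, 2.16 Å. On the right go the trifluoromethyl and fluoro members: C2-C9 at the transition state of the trifluoromethyl member, 2.16 Å, is shorter than C1-C7, 2.38 Å, and C1-C7 at the transition state of the fluoro member, 2.40 Å, is longer than C2-C9, 2.11 Å.

And how evenly do the two bonds change? For this the calculation finds a synchronicity of 0.86 at the transition state of the methyl member and a synchronicity of 0.91 at the transition state of the nitro member. Beside them we write a synchronicity of 0.86 at the transition state of the trifluoromethyl member and a synchronicity of 0.85 at the transition state of the fluoro member.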